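From `CCC/[CH:1]=[S+:8]/[O-:9].C[C:4]#[C:5]Br>>CCC[C@@H:1]1[S:8][O:9][C:5](Br)=[C:4]1C` I read two new bonds to make, C1-C4 and O9-C5. C1 carries the propyl chain, C4 the methyl group and C5 the bromine. C1-S8 drops to a single bond, and C4-C5 goes from the triple bond of the alkyne to a double bond. The formal plus on S8 and the formal minus on O9 are gone in the product, where C1, S8, O9, C5 and C4 are joined in a ring. The step drawn here, read from left to right, is a 1,3-dipolar cycloaddition of a sulfine (a thiocarbonyl oxide) to an alkyne.

At the saddle point the reacting atoms form a ring of five atoms. The calculation found that saddle point and the minima on both sides by optimising at B3LYP-D3(BJ)/def2-SVP, and every other level here is a single point on those same geometries. Two things are open for anyone planning this reaction. How high is the barrier from the separated partners to that saddle point? And how far does that figure shift when the level changes and the geometries stay?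

Start at the geometry's own level. Unless something else is named, an energy here is an electronic energy at B3LYP-D3(BJ)/def2-SVP in the gas phase, and a barrier is counted from the separated molecules. The calculation arrives at a barrier of 14.3 kcal/mol in electronic energy above the separated molecules at B3LYP-D3(BJ)/def2-SVP in the gas phase. Across the whole step, it has a reaction energy in electronic energy between the separate, relaxed molecules of the two sides at B3LYP-D3(BJ)/def2-SVP in the gas phase that comes to -66.5 kcal/mol.

Next comes B3LYP-D3(BJ)/6-31G(d), the same functional with another basis set. Its single points yield a barrier of 13.9 kcal/mol in electronic energy above the separated molecules at B3LYP-D3(BJ)/6-31G(d)//B3LYP-D3(BJ)/def2-SVP in the gas phase. Across the whole step, they yield a reaction energy in electronic energy between the separate, relaxed molecules of the two sides at B3LYP-D3(BJ)/6-31G(d)//B3LYP-D3(BJ)/def2-SVP in the gas phase that comes to -65.7 kcal/mol. In electronic energy in the gas phase, the change from B3LYP-D3(BJ)/def2-SVP to B3LYP-D3(BJ)/6-31G(d)//B3LYP-D3(BJ)/def2-SVP moves the barrier, counted from the separated molecules, by 0.5 kcal/mol, which counts as about the same.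

Then comes a different functional, PBE0-D3(BJ)/def2-SVP, with the basis set of the geometry's own level. This one gives a barrier of 14.4 kcal/mol in electronic energy above the separated molecules at PBE0-D3(BJ)/def2-SVP//B3LYP-D3(BJ)/def2-SVP in the gas phase. For the whole step, it has a reaction energy in electronic energy between the separate, relaxed molecules of the two sides at PBE0-D3(BJ)/def2-SVP//B3LYP-D3(BJ)/def2-SVP in the gas phase that comes to -73.0 kcal/mol. In electronic energy in the gas phase, the change from B3LYP-D3(BJ)/def2-SVP to PBE0-D3(BJ)/def2-SVP//B3LYP-D3(BJ)/def2-SVP moves the barrier, counted from the separated molecules, by 0.1 kcal/mol, which counts as about the same. Outside that comparison, ωB97M-V/def2-TZVP, which benchmarks usually find more accurate, gives this step a barrier of 23.8 kcal/mol and a reaction energy of -55.2 kcal/mol on the same geometries.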